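`[RhH:4]<-1(<-[P](C2CCCCC2)(C2CCCCC2)C2CCCCC2)(<-[C-]#[O+])(<-[CH2:5]=[CH:3]1CONC([C@@H](N1C(=O)/C(SC1=O)=C/c1ccccc1)C)=O)<-[C-:2]#[O+]>>[Rh:4]([C@@H:3](CONC(=O)[C@H](C)N1C(S/C(C1=O)=C\c1ccccc1)=O)[CH3:5])(<-[P](C1CCCCC1)(C1CCCCC1)C1CCCCC1)(<-[C-:2]#[O+])<-[C-]#[O+]`

Start at the phenyl ring at the far end of the drawing. It hangs by a carbon-carbon double bond on a five-membered ring that holds sulfur, nitrogen and two carbonyl groups. From the ring nitrogen the chain runs through a carbon bearing a methyl group, then an amide carbonyl, a nitrogen-oxygen link and a methylene, and arrives at C3. Keep an eye on the two alkene carbons: C3 carries the chain, and C5 is the end carbon with its two hydrogens. Both sit on Rh4. Arrows in the drawing mark atoms through which ligands lend electrons to the metal, and arrows from neighbouring carbons stand for one side-on hold. In the starting complex Rh4 carries tricyclohexylphosphine and two carbon monoxide ligands. The remaining atom on the metal is the hydride H4. What happens here is a hydride shift from rhodium to the end carbon of a bound alkene. By the drawing, C5-H4 forms, and Rh4-H4 and Rh4-C5 break. The alkene starts turned across the bond from Rh4 to H4 and must line up on the way. Behind the energies and structures stands the neural network potential OrbMol v2. One arrangement of the ligands was computed.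

The forecast came from a note on the starting form, the drawing and the kind of step, with no number in hand. The forecaster took the rhodium to be five-coordinate and saturated, with the alkene lying in the trigonal plane, and reasoned that swinging it round gave up some back-donation, so much of the barrier was paid before any hydrogen moved. The two carbon monoxides, as strong acceptors, were thought to drain the metal and leave the hydride fairly mobile, which kept the transfer easy, while the strongly donating phosphine partly offset this. The bulk of the phosphine and the long side chain were held to penalise placing the metal on the substituted carbon C3, making branched insertion cost a little more than linear insertion, and the barrier was pitched at a moderate figure. The product was pictured as a four-coordinate secondary alkyl, unsaturated at the metal, and the step was judged uphill, with a weak contact from a carbon-hydrogen bond or a nearby side-chain oxygen recovering some energy. The saddle point was imagined as a tight four-centre arrangement, with H4 bridging Rh4 and C5, the bond to the metal stretched only a little and the new bond to carbon still long.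

Now the calculation. OrbMol v2 was fitted to ωB97M-V/def2-TZVPD; a small network trained at that level on like steps corrected the electronic energies. The electronic energies hold no zero-point energy, and a hydrogen moves in this step. The measure is gas-phase electronic energy, from the starting minimum. Getting over takes a 17.3 kcal/mol barrier. The path was traced from a single starting conformer. For the barrier the forecast stood at 13.0 kcal/mol, 4.3 kcal/mol too low. The step ends 1.9 kcal/mol below its start. The guess for the end minus the start, 5.0 kcal/mol, proved 6.9 kcal/mol too high. The final form then faces a return barrier of 19.2 kcal/mol.

On to the geometry, hydrogen first. Rh4-H4 is 1.56 Å in the starting form and 1.62 Å at the top of the barrier. For Rh4-H4 in the transition structure the forecast came to 1.70 Å, 0.08 Å too long. C5-H4 is 1.57 Å at the top of the barrier and 1.09 Å in the final form. For C5-H4 in the transition structure the forecast was 1.60 Å, 0.03 Å too long. Then the carbons around the metal. At the top of the barrier Rh4-C5 reads 2.26 Å. At the top of the barrier Rh4-C3 reads 2.15 Å. C3-C5 is 1.43 Å at the top of the barrier, against 1.40 Å in the starting form and 1.54 Å in the final form. Two angles complete the picture of the core. The angle Rh4-H4-C5 is 90° at the top of the barrier. At the top of the barrier the angle C3-Rh4-H4 comes to 77°. Last note, from a carbonyl carbon on the metal. In the starting form Rh4-C2 is 1.92 Å, at the top of the barrier 1.97 Å.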